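In `Clc1cccc([C:1]#[N+:2][N-:7][C:4]2=[C:8]([CH3:3])CCC2)c1>>Clc1cccc(/[CH:1]=[N:2]/[N:7]=[C:4]2/CCC[C:8]2=[CH2:3])c1`, the bond to be made is H3-C1 and the bond to be broken is H3-C3. As drawn, from left to right, this step is a [1,6] shift of hydrogen from a methyl group, cis to the dipole on the far carbon of the vinyl group, to the nitrile carbon of an N-vinyl nitrile imine, giving an azine. This shift is one of two rival steps of this nitrile imine, and this calculation does not show it to beat the other, ring closure to a 4H-pyrazole. The reactant carries a formal positive charge on N2 and a formal negative charge on N7, and a triple bond joins N2 to C1. C1 bears a benzene ring with a chlorine atom meta to the point of attachment. N7 is bonded to C4, a member of a five-membered carbocycle, and a double bond joins C4 to its ring neighbour C8. C8 bears the methyl carbon C3, which holds H3 and two further hydrogens. Three methylene groups complete the ring between C8 and C4. In the step, H3 passes from C3 to C1, and C1 then has the benzene ring, the former H3 and N2 as its partners. N2-C1 is drawn as a triple bond in the reactant and as a double bond in the product. C4-N7 rises to a double bond, C8-C4 drops to a single bond, and C3-C8 rises to a double bond. C3 is now a terminal methylene carbon with two hydrogens, attached to the ring at C8. The product as drawn carries no formal charges. Its benzene ring and N7 stand trans across N2-C1, and N2 stands cis to C8 across C4-N7. A barrier is counted from the reactant at its lowest located minimum; the barriers told here are electronic energies, all at B3LYP-D3(BJ)/def2-SVP; every structure stays as optimised in the gas phase; a solvent model changes the energy alone. The barrier of this step is 25.3 kcal/mol in the gas phase, 24.9 kcal/mol in a conductor-like polarizable continuum model of toluene; the shift with the change of medium is -0.4 kcal/mol. Looking at all 99 counted steps of this class, the same change of medium shifts the barrier by -0.3 kcal/mol in the median, and by -0.5 kcal/mol to -0.1 kcal/mol in eight of ten; this step is one of the counted; it lies within that span. Turning to a further step of this class, the class's rule gives that step's barrier in the conductor-like model of toluene as the one in the gas phase less 0.3 kcal/mol, plus or minus 0.2 kcal/mol, the span's greatest distance from the median; the margin takes up the spread of the shift: how near a continuum model comes to a real solvent is another matter; with 0.2 kcal/mol of margin on 0.3 kcal/mol, eight cases of ten share the sign of the shift, while its size runs from -0.5 kcal/mol to -0.1 kcal/mol: which way is settled, how far is not. Worked through for this step, 25.3 kcal/mol less 0.3 kcal/mol equals 25.0 kcal/mol, and the calculation in the conductor-like model of toluene has 24.9 kcal/mol, and that leaves 0.1 kcal/mol, inside the margin; without the 0.3 kcal/mol of the rule the gap is 0.4 kcal/mol.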